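Which carbon of `C=CC=O` bonds to which carbon of `[CH2-][N+]#Cc1ccc(OC)cc1`, and what does each pairing come to at its transition state?

Good question, and the place to begin is the drawing. Here are the two molecules with their reacting atoms labelled: `COc1ccc([C:4]#[N+:8][CH2-:3])cc1` and `O=C[CH:2]=[CH2:5]`. In the molecule with nitrogen, C4 carries the benzene ring, and that ring has a methoxy group at the position opposite C4. C4 is triple-bonded to N8, which has the formal positive charge, and N8 is bonded to C3, a methylene end with the formal negative charge. That molecule offers two carbon ends, then: C4 with its ring, and C3 with hydrogens alone. In the other molecule, C2 carries the formyl group and is double-bonded to C5, a methylene end with hydrogens alone. It too offers two carbon ends, one substituted and one unsubstituted.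

Two pairings are possible, and each path takes its name from the carbon that C4, the substituted carbon, meets. On the substituted carbon at unsubstituted carbon path, C4-C5 forms and C3-C2 forms. On the substituted carbon at substituted carbon path, C4-C2 forms and C3-C5 forms. In both, the double bond between C2 and C5 drops to a single bond, and the triple bond between C4 and N8 drops to a double bond. Written out whole, the two reactions are `COc1ccc([C:4]#[N+:8][CH2-:3])cc1.O=C[CH:2]=[CH2:5]>>COc1ccc([C:4]2=[N:8][CH2:3][C@H:2](C=O)[CH2:5]2)cc1` and `COc1ccc([C:4]#[N+:8][CH2-:3])cc1.O=C[CH:2]=[CH2:5]>>COc1ccc([C:4]2=[N:8][CH2:3][CH2:5][C@@H:2]2C=O)cc1`. Each product, `COc1ccc([C:4]2=[N:8][CH2:3][C@H:2](C=O)[CH2:5]2)cc1` and `COc1ccc([C:4]2=[N:8][CH2:3][CH2:5][C@@H:2]2C=O)cc1`, has a five-membered ring with one nitrogen in it. The two rings differ in the place of the formyl group: on the substituted carbon at unsubstituted carbon path C2 ends up bonded to C3, and on the substituted carbon at substituted carbon path to C4.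

That leaves some open questions. How do the two forming bonds stand at each transition state? What barrier does each path have, counted from the same two molecules?

Let us take the substituted carbon at unsubstituted carbon path. Its transition state has the formyl group s-trans to the C2-C5 double bond, and in the calculation C3-C2 at the transition state of the substituted carbon at unsubstituted carbon path, 2.76 Å, is longer than C4-C5, 2.38 Å. Now the substituted carbon at substituted carbon path, also with the formyl group s-trans: here C4-C2 at the transition state of the substituted carbon at substituted carbon path, 2.60 Å, is longer than C3-C5, 2.45 Å.

How far have the bonds come? To talk about that we need a convention: the bond orders are of Wiberg's kind, in the IAO basis, at B3LYP-D3(BJ)/def2-SVP. The transition state is early in both paths.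

Now the energies. Barriers are counted from the separated molecules; unless something else is named they are given in electronic energy, in the gas phase, at ωB97M-V/def2-TZVP//B3LYP-D3(BJ)/def2-SVP. Both paths begin from the same pair of molecules, and the computed values can stand side by side: the barrier in electronic energy above the separated molecules at ωB97M-V/def2-TZVP//B3LYP-D3(BJ)/def2-SVP in the gas phase on the substituted carbon at substituted carbon path, -2.3 kcal/mol, and that on the substituted carbon at unsubstituted carbon path, -1.3 kcal/mol, are about the same. Put as a gap, the barrier in electronic energy above the separated molecules at ωB97M-V/def2-TZVP//B3LYP-D3(BJ)/def2-SVP in the gas phase of the substituted carbon at unsubstituted carbon path and that of the substituted carbon at substituted carbon path lie 1.0 kcal/mol apart, which counts as about the same. For the verdict, the substituted carbon at substituted carbon path and the substituted carbon at unsubstituted carbon path lie too close to name a winner.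

What, then, do the two transition states look like when set beside each other? The two paths are about the same in the mean share of their change in bond order that the two forming bonds have made and the synchronicity, all at the transition state.

Now the products of the two paths. The reaction energy in electronic energy between the separate, relaxed molecules of the two sides at ωB97M-V/def2-TZVP//B3LYP-D3(BJ)/def2-SVP in the gas phase on the substituted carbon at substituted carbon path, -75.5 kcal/mol, and that on the substituted carbon at unsubstituted carbon path, -76.4 kcal/mol, are about the same.

One further pair of barriers stands beside these: the barrier in electronic energy above the separated molecules at B3LYP-D3(BJ)/def2-SVP in the gas phase on the substituted carbon at unsubstituted carbon path, -5.0 kcal/mol, is higher than that on the substituted carbon at substituted carbon path, -7.0 kcal/mol.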